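`O=C(c1cccc([C:4]#[N+:6][S-:1])c1)C(F)(F)F.[CH:3]#[CH:7]>>O=C(c1cccc(-[c:4]2[n:6][s:1][cH:7][cH:3]2)c1)C(F)(F)F`

`COCc1cccc([C:4]#[N+:6][S-:1])c1.[CH:3]#[CH:7]>>COCc1cccc(-[c:4]2[n:6][s:1][cH:7][cH:3]2)c1`

Taken from left to right as drawn, the one reaction is a 1,3-dipolar cycloaddition of a nitrile sulfide to an alkyne and so is the other.

The trifluoroacetyl member and the methoxymethyl member share the same two-carbon partner, whose atoms C3 and C7 are joined by a triple bond, and the same three-atom chain C4, N6, S1 on a benzene ring. The left-hand side of each reaction holds two separate molecules: this alkyne and the aryl nitrile sulfide, in which C4-N6 is a triple bond, N6 bears a formal positive charge and S1 a formal negative charge. The right-hand side of each reaction holds one molecule, with no formal charges. Two bonds form in both members: C4-C3 and S1-C7. No bond breaks as drawn. C4-N6 and C3-C7, triple on the left-hand side, are ring bonds on the right-hand side. The new ring has five members: three carbons, one nitrogen and one sulfur. One group differs. The trifluoroacetyl member carries a carbonyl carbon bonded to the benzene ring, with a trifluoromethyl group on that carbon; the methoxymethyl member carries a methylene carbon bonded to the benzene ring, with a methoxy group on that carbon. On both sides of each reaction, this group stands meta to the ring carbon that bears C4, with one ring carbon between the two. The group stands neither on an atom whose bonds change nor next to one: its attaching atom lies four bonds from C4.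

Lower means further towards the negative; at 1.0 kcal/mol or less apart, two reaction energies are too close to call; only the level changes; the reaction energies stay electronic and in the gas phase; the four numbers rest on the structures optimised at B3LYP-D3(BJ)/def2-SVP; either member's reaction energy is a difference between the separate, relaxed molecules of the two sides: right-hand side less left-hand side.

The trifluoroacetyl member has a reaction energy of -85.0 kcal/mol at B3LYP-D3(BJ)/def2-SVP, the methoxymethyl member one of -82.6 kcal/mol: a difference of 2.4 kcal/mol, and the trifluoroacetyl member lies lower.

At ωB97M-V/def2-TZVP the reaction energy of the trifluoroacetyl member is -91.1 kcal/mol and that of the methoxymethyl member -88.4 kcal/mol, so that the trifluoroacetyl member lies 2.7 kcal/mol lower.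

Subtracting the trifluoroacetyl member's reaction energy from the methoxymethyl member's gives the energy of a formal exchange: the methoxymethyl member's reaction forwards, the trifluoroacetyl member's backwards.

As the level changes, the trifluoroacetyl member's reaction energy shifts by -6.1 kcal/mol, the methoxymethyl member's by -5.8 kcal/mol; the difference between the two changes by 0.3 kcal/mol, from +2.4 kcal/mol to +2.7 kcal/mol.

The count for this class covers 363 pairs built from 281 reactions: the median shift of a reaction energy is 6.6 kcal/mol in size, the median change of a difference 0.5 kcal/mol; eight in ten differences change by 1.1 kcal/mol or less; a lower member is named at B3LYP-D3(BJ)/def2-SVP in 186 pairs; at ωB97M-V/def2-TZVP that member stays lower in 164, gives way in 6, and the call is too close in 16; that count includes this pair.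

For one more pair from the class, no correction is applied: the difference at B3LYP-D3(BJ)/def2-SVP is taken over at ωB97M-V/def2-TZVP, and eight times out of ten that misses by 1.1 kcal/mol or less; the lower member stays the lower in 164 of 186 pairs that can be ranked; one reaction energy alone shifts by 6.6 kcal/mol in the median, at least double the 0.5 kcal/mol of a difference; what is measured is the change of level, not the error of either level.

The rule, applied to this pair, misses by 0.3 kcal/mol, within the 1.1 kcal/mol allowed; and the trifluoroacetyl member keeps the lower reaction energy from B3LYP-D3(BJ)/def2-SVP to ωB97M-V/def2-TZVP.

How often such an estimate holds was counted on some computed cases of the class; for further cases it may hold less often.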